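In `C[C:1](=[CH2:5])[O:9][CH2:2]/[CH:4]=[CH:8]/F>>C[C:1]([CH2:5][C@@H:8](F)[CH:4]=[CH2:2])=[O:9]`, the bond C5-C8 has to form and the bond O9-C2 has to break. The step drawn here, read from left to right, is a Claisen-type [3,3]-sigmatropic rearrangement of an allyl vinyl or allyl aryl ether, sulfide or amine. On the left stands `[CH2:5]=[C:1](C)[O:9][CH2:2]/[CH:4]=[CH:8]/F`, an ether in which O9 links C1 and C2. C1 carries a methyl group and a double bond to the methylene end C5. C2 is a methylene carbon attached to C4, and C4 is double-bonded to C8. C8 carries the fluorine, drawn trans to C2 across that double bond. On the right stands `[CH2:2]=[CH:4][C@H:8](F)[CH2:5][C:1](C)=[O:9]`, a methyl ketone with O9 as the carbonyl oxygen on C1. C1-O9 rises to a double bond and C5-C1 drops to a single bond. C2-C4 rises to a double bond, with C2 now a methylene end, and C4-C8 drops to a single bond. C8 now bears fluorine, one hydrogen, C4 and C5, and is drawn as a stereocentre. The energies are electronic, in the gas phase; both levels are run on one set of geometries, from B3LYP-D3(BJ)/def2-SVP; a reaction energy is the difference between the reactant and the product, each at its lowest located minimum. For this step the calculation gives a reaction energy of -18.7 kcal/mol at M06-2X/def2-TZVP and of -21.3 kcal/mol at ωB97M-V/def2-TZVP; the shift is -2.6 kcal/mol. Over 2,197 counted steps of this class, the median shift is -2.6 kcal/mol, with eight of ten between -3.4 kcal/mol and -1.4 kcal/mol; among those counted, this step lies inside that span. With a further step of this class in hand, the reaction energy at ωB97M-V/def2-TZVP is estimated as the one at M06-2X/def2-TZVP less 2.6 kcal/mol, with a margin of 1.2 kcal/mol, that span's farthest reach from its median; what the margin covers is the shift's spread among the counted steps, not the error of either level. Worked on this step, -18.7 kcal/mol less 2.6 kcal/mol makes -21.3 kcal/mol: the value at ωB97M-V/def2-TZVP, to the tenth.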